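The forecaster could see the structures, the list of bonds that change, the level and the medium. It could see no energy, no length and no bond order from the calculation. The step as drawn: `N[NH:7][NH:6][CH2:4][OH:9]>>N[NH:7][CH2:4][NH:6][OH:9]`. On the left, N7 is bonded to N6, N6 to C4, and C4 to O9. On the right, N7 is bonded to C4 and O9 to N6, while N6 stays attached to C4. Reading the two sides against each other, C4-N7 forms, N6-O9 forms, C4-O9 breaks and N7-N6 breaks. The terminal amino nitrogen stays on N7 and travels with it. No atom gains or loses a hydrogen, neither drawn structure has a ring, and both sides are neutral. The reacting atoms make a ring of four atoms at the transition state.

The forecaster reasoned that this would be a concerted double shift across one carbon-nitrogen bond. The forecaster judged that the ring would offer nothing to ease the electron reorganisation, with no pi system and no accepting orbital. Lone pairs on N6 and O9 should be pushed into close contact in the ring. The forecaster concluded that a neutral exchange of single bonds through four centres would be costly. The forecaster thought the bonds lost and the bonds gained would roughly balance. The forecaster pictured a symmetric-looking cyclic exchange, and it concluded that the transition state should be central. Both breaking bonds should be stretched and both forming bonds should still be long. The forecaster expected N7-N6 and N6-O9 to have comparable lengths at the transition state.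

How high is the climb? On the energy side, the level is ωB97M-V/def2-TZVP//B3LYP-D3(BJ)/def2-SVP in the gas phase and the energies are given in electronic energy, unless something else is named; a barrier is counted from the minimum at the reactant end of the path. For this step the calculation gives a barrier in electronic energy above the minimum at the reactant end of the path at ωB97M-V/def2-TZVP//B3LYP-D3(BJ)/def2-SVP in the gas phase that comes to 99.1 kcal/mol. The blind forecast of 66.0 kcal/mol for the barrier in electronic energy above the minimum at the reactant end of the path at ωB97M-V/def2-TZVP//B3LYP-D3(BJ)/def2-SVP in the gas phase came out 33.1 kcal/mol too low.

Now the geometry of the ring. The minimum on the left has a C4-O9 distance of 1.40 Å at the reactant end of the path and an N7-N6 distance of 1.40 Å. The saddle point has an N7-N6 distance of 1.89 Å at the transition state. The forecast of 1.90 Å for N7-N6 came out 0.01 Å too long, which counts as a hit. Across the ring, the same structure has an N6-O9 distance of 2.09 Å. The forecast of 1.95 Å for N6-O9 came out 0.14 Å too short, which counts as a hit. The two bonds at C4 complete the saddle-point geometry, with a C4-N7 distance of 1.74 Å and a C4-O9 distance of 1.99 Å. The minimum on the right has a C4-N7 distance of 1.44 Å at the product end of the path and an N6-O9 distance of 1.43 Å.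

Charges and bond orders come next. For these, by bond order is meant the Wiberg bond order in the IAO basis, by charge the IAO charge, at B3LYP-D3(BJ)/def2-SVP. On the oxygen atom, the calculation has O9 with a charge of -0.53 e at the reactant end of the path, and then O9 with a charge of -0.73 e at the transition state.

How far has each bond come at the saddle point? The bond order of N6-O9 at the transition state, 0.31, is smaller than that of C4-N7, 0.55. Among the breaking pair, the bond order of N7-N6 at the transition state, 0.52, is larger than that of C4-O9, 0.30. C4-O9 has made 71% of its change in bond order at the transition state, while N6-O9 has made 28% of its change in bond order. On the remaining two bonds, C4-N7 has made 53% of its change in bond order, and N7-N6 has made 50% of its change in bond order. Along the path N6-O9 lags behind C4-O9. The four forming and breaking bonds have made 50% of their change in bond order on average at the transition state. The blind forecast that the transition state would be central holds: the saddle point is central.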